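Start with the groups on and next to the reacting atoms in `[CH:3]#[N+:4][S-:9].C[C:8](C)=[CH:7]c1cccc(Cl)c1>>C[C:8]1(C)[CH:3]=[N:4][S:9][C@H:7]1c1cccc(Cl)c1`. The step drawn here, read from left to right, is a 1,3-dipolar cycloaddition of a nitrile sulfide to an alkene. What do you see on the left? The nitrile sulfide `[CH:3]#[N+:4][S-:9]` is a chain of three atoms, C3, N4 and S9, with a positive formal charge on N4 and a negative one on S9; its carbon end, C3, carries one hydrogen. And the other molecule, `C[C:8](C)=[CH:7]c1cccc(Cl)c1`? Its double bond joins C8 to C7. C8 carries two methyl groups, and C7 carries one hydrogen and a phenyl ring with a chlorine in the meta position. Which bonds change? C3-C8 forms and S9-C7 forms, one new bond at each end of the chain. C8-C7 drops to a single bond. C3-N4, drawn triple on the left, is drawn double on the right. What comes out? The product `C[C:8]1(C)[CH:3]=[N:4][S:9][C@H:7]1c1cccc(Cl)c1` is a five-membered ring with no formal charges, and C7 is drawn as a stereocentre. Every barrier is taken from the separated molecules; every barrier here is an electronic energy at B3LYP-D3(BJ)/def2-SVP; no structure was relaxed in a solvent model: each such model acts on the gas-phase geometries as they are. For this step the calculation gives a barrier of 6.1 kcal/mol in the gas phase and of 7.2 kcal/mol in a conductor-like polarizable continuum model of toluene, and the shift is +1.1 kcal/mol. Among the steps counted for the class, 570 in all, this change of medium moves the barrier by +1.4 kcal/mol in the median; +0.9 kcal/mol to +2.3 kcal/mol covers eight of ten steps; this step is one of the counted; it lies within that span. As for a further step of this class, to get the barrier in the conductor-like model of toluene, add 1.4 kcal/mol to the one in the gas phase; the margin on that is 0.9 kcal/mol, the span's greatest distance from the median; what the margin covers is the shift's spread among the counted steps, not a model's error; more than half of the median shift is margin here (0.9 kcal/mol of 1.4 kcal/mol): the direction carries to a further step, the size much less so. This step's barrier by the rule is 6.1 kcal/mol plus 1.4 kcal/mol, which is 7.5 kcal/mol, while the conductor-like model of toluene gives 7.2 kcal/mol, and that leaves 0.3 kcal/mol, inside the margin; had nothing been added, 1.1 kcal/mol would lie between the two.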